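`CC[C@:3]1(c2cccc(C#N)c2)[CH2:1][C:7](=O)[O:9]1`

An ethyl group and a phenyl ring with a cyano group at the meta position sit on C3 of the reactant `CC[C@:3]1(c2cccc(C#N)c2)[CH2:1][C:7](=O)[O:9]1`, and C3 is also bonded to the ring atoms C1 and O9. C1 is a methylene carbon: it carries two hydrogens and is joined to C3 on one side and to C7 on the other. C7 is the carbonyl carbon of the ester group, bonded to C1, to O9 and to an unlabelled exocyclic oxygen. O9 is the ring oxygen of that ester group, and it links C7 to C3. These four atoms make up a four-membered ring, and C3 is the one stereocentre of the molecule. The step as drawn is `CC[C@:3]1(c2cccc(C#N)c2)[CH2:1][C:7](=O)[O:9]1>>CC[C:3](c1cccc(C#N)c1)=[O:9].O=[C:7]=[CH2:1]`. As drawn, from left to right, this step is a [2+2] cycloreversion of a beta-lactone to a ketene and a carbonyl compound.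

Two bonds of the ring break, C1-C3 and O9-C7, and these two share no atom. The other two ring bonds stay in place and change in order: C1-C7 rises to a double bond, and C3-O9 rises to a double bond. No new bond forms between atoms that were apart in the reactant, and one molecule becomes two.

One fragment is the ketone `CC[C:3](=[O:9])c1cccc(C#N)c1`. In it C3 keeps the ethyl group and the substituted phenyl ring, and O9 is the carbonyl oxygen on C3. C3 goes from four neighbours to three and is a stereocentre no longer. The other fragment is `[CH2:1]=[C:7]=O`, with C1 as its methylene end and C7 as its middle carbon. C7 goes from three neighbours to two and keeps the exocyclic oxygen, so it carries two double bonds in the product. C1 keeps both hydrogens and goes from four neighbours to three. O9 goes from two neighbours to one. The ethyl group, the phenyl ring and the cyano group stay intact throughout, and none of their bonds appears among those that change.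

A bond's progress is the share made of its change in Wiberg bond order from end to end of the path; the energies, electronic, in the gas phase, at B3LYP-D3(BJ)/def2-SVP, count from the minimum at the reactant end of the path. 48.6 kcal/mol is the barrier, +22.3 kcal/mol the reaction energy. The saddle point has C1-C3 at 2.41 Å (bond order 0.29) and O9-C7 at 1.63 Å (bond order 0.59). 57%: so far, on the mean, the two breaking bonds have come at the saddle point; over 143 steps of the class, computed alike, the median is 62%, and the middle eight tenths run from 55% to 68%: this step lies inside that span. Of these steps the half with a reaction energy of +25.4 kcal/mol or under has its saddle points at a median of 57%, the other half at 65%: in this class the bonds have come less far at the saddle points of the less uphill steps; this step is of the less uphill half. Three classes, computed alike and ordered by their median reaction energies, each with that median and, behind it, the median of how far the bonds have come at its saddle points: a 1,3-dipolar cycloaddition of a sulfine (a thiocarbonyl oxide) to an alkyne, 405 steps: -57.5 kcal/mol, 30%; a transfer of two hydrogens from an amine borane to an imine, 36 steps: -19.1 kcal/mol, 38%; this step's class, 143 steps: +25.4 kcal/mol, 62%. A next step of this step's class has 7 points to allow for around the class's median: eight of ten or more of its steps keep within that; less far the less uphill that next step is. At the more reliable ωB97M-V/def2-TZVP the median reaction energy for the 1,3-dipolar cycloaddition of a sulfine to an alkyne would be about -50 kcal/mol in place of -57.5 kcal/mol.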